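On the left of `COc1cccc([C:5]2=[C:6](C#N)[C:1](=[O:10])[C:9](=[O:8])[O:2]2)c1>>COc1cccc([C:5]([C:6](C#N)=[C:1]=[O:10])=[O:2])c1.[C-:9]#[O+:8]`, C5 carries a benzene ring with a methoxy group at its meta position, and its ring neighbour C6 carries a cyano group. As drawn, from left to right, this step is a loss of carbon monoxide from a furan-2,3-dione to an alpha-oxoketene.

The reactant is a five-membered ring of four carbons and one oxygen, and none of the five ring atoms bears a hydrogen. Going round it, O2 is bonded to C5, C5 to C6, C6 to C1, C1 to C9, and C9 back to O2. C5 and C6 share the double bond of the ring. C1 is a ketone carbon with O10 as its oxygen. C9 is a carbonyl carbon with O8 as its oxygen, and its other two partners are C1 and the ring oxygen O2, which gives a cyclic ester with two carbonyl groups side by side.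

Two bonds break: O2-C9 and C9-C1. No bond forms between atoms that were apart on the left. C9 keeps O8 as its only partner, and this pair is one product, carbon monoxide, drawn with a triple bond, a formal minus charge on carbon and a formal plus charge on oxygen. The other product is an open chain. O2-C5 rises to a double bond, and C5 is now a ketone carbon bearing the methoxy-substituted benzene ring. C6-C5 drops to a single bond. C1-C6 rises to a double bond. C1 now has just two partners, C6 and O10, each joined to it by a double bond, and this is the ketene end of the chain.

Electronic energies in the gas phase are used throughout; both levels are run on one set of geometries, from B3LYP-D3(BJ)/def2-SVP; a reaction energy is the difference between the separate, relaxed molecules of the two sides. For this step the calculation gives a reaction energy of 27.7 kcal/mol at B3LYP-D3(BJ)/def2-SVP and of 20.9 kcal/mol at B3LYP-D3(BJ)/def2-TZVP: the reaction energy shifts by -6.8 kcal/mol. In this class, with 350 steps counted, the same change of level shifts the reaction energy by -6.6 kcal/mol in the median, by -7.7 kcal/mol to -6.1 kcal/mol in eight of ten; this step, one of those counted, lies inside that span. Given a further step of the class, take 6.6 kcal/mol off the value at B3LYP-D3(BJ)/def2-SVP, and the result estimates its reaction energy at B3LYP-D3(BJ)/def2-TZVP, give or take 1.1 kcal/mol, as far as that span reaches from the median; it is the shift's spread that the margin measures: how near either level comes to the true value is another matter. This step by the rule: 27.7 kcal/mol less 6.6 kcal/mol comes to 21.1 kcal/mol, against 20.9 kcal/mol at B3LYP-D3(BJ)/def2-TZVP; 0.2 kcal/mol apart, inside the margin.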